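`C=[C:1]([C:4](O)=[O:8])[NH:7]N`

The ring of atoms in which the bonds change has four members at the saddle point, C1, N7, C4 and O8, and the step as drawn is `C=[C:1]([C:4](O)=[O:8])[NH:7]N>>C=[C:1]1[O:8][C@:4]1(O)[NH:7]N`. In this step a carbon-nitrogen bond forms, a carbon-oxygen bond forms, a carbon-nitrogen bond breaks and a carbon-oxygen double bond becomes a single bond; the steps of its class, steps that start from one molecule, taken from two public data sets and computed anew, all share this pattern of bonds between the same elements. Of a structure only the changing bonds, and which of them have an atom in common, decide on membership; 9 non-hydrogen atoms is the largest member's size. Take the starting material, `C=[C:1]([NH:7]N)[C:4](=[O:8])O`: it is a carboxylic acid carried on an alkene. C1 is the inner alkene carbon, double-bonded to a terminal methylene group. C1 also carries the acid carbon C4 and the nitrogen N7. C4 bears a hydroxyl group and the carbonyl oxygen O8. N7 bears one hydrogen and an amino group, which makes a hydrazine unit on the alkene. The nitrogen changes carbons: N7-C1 breaks and N7-C4 forms. The carbonyl oxygen takes up a bond to the alkene carbon: C1-O8 forms, and C4-O8 drops to a single bond. What is new in the product, `C=[C:1]1[O:8][C@:4]1(O)[NH:7]N`, is a three-membered ring of C1, C4 and O8, an epoxide. In it C1 bears the methylene group on its double bond, and C4 bears the hydroxyl group and the hydrazine unit, with a configuration drawn at that centre. The two barriers told here count from the minimum at the reactant end of the path; in this class one molecule passes through the saddle point; all at B3LYP-D3(BJ)/def2-SVP in the gas phase, the geometries and harmonic frequencies too. A barrier with zero-point energy is the electronic barrier plus the change in the energy that vibrations retain at absolute zero. -4.2 kcal/mol: that is the correction of this step, whose barrier is 95.5 kcal/mol in electronic energy and 91.3 kcal/mol with zero-point energy. Among 104 steps of this class the correction runs from -3.2 kcal/mol to -0.8 kcal/mol in four cases of five, with -1.8 kcal/mol as its median; the step told here lies under that range. To estimate a further step of this class, take 1.8 kcal/mol off its electronic barrier and expect to be within 1.4 kcal/mol, as for at least four in five counted steps. What the median correction gives here, 93.7 kcal/mol, misses the computed 91.3 kcal/mol by 2.4 kcal/mol: outside the margin.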